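`C[C:2](=O)[C@@H:5](C)[C:4](O)=[CH2:6]`

How far does the barrier of one reaction step differ when the level of theory changes?

The ring of reacting atoms at the saddle point holds four atoms, C2, C5, C4 and C6, and the step is `C[C:2](=O)[C@@H:5](C)[C:4](O)=[CH2:6]>>C[C:2](=O)[CH2:6]/[C:4](O)=[CH:5]\C`. Read both sides atom by atom. On the left, the carbonyl carbon C2 is bonded to C5, which carries a methyl group and a hydrogen. C5 is bonded to C4, which bears the hydroxyl group, and C4 is joined to the methylene end C6 by a double bond. On the right, C2 is bonded to C6. So C2-C6 forms and C5-C2 breaks in the same step, while C5-C4 rises to a double bond and C4-C6 drops to a single bond.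

The saddle point and the minima on both sides were optimised at B3LYP-D3(BJ)/def2-SVP, and each other level is a single point on those geometries. That leaves three questions. How high is the barrier at the geometry's own level? What does each single point give? How far does each one stand from the geometry's own level?

For the energies, the level is B3LYP-D3(BJ)/def2-SVP in the gas phase and the energies are given in electronic energy, unless something else is named; a barrier is counted from the minimum at the reactant end of the path. The reactant has to cross a barrier in electronic energy above the minimum at the reactant end of the path at B3LYP-D3(BJ)/def2-SVP in the gas phase that comes to 52.3 kcal/mol. A first single point, in the basis set of the geometry, yields a barrier in electronic energy above the minimum at the reactant end of the path at B3LYP/def2-SVP//B3LYP-D3(BJ)/def2-SVP in the gas phase that comes to 53.1 kcal/mol. The second brings a barrier in electronic energy above the minimum at the reactant end of the path at M06-2X/def2-TZVP//B3LYP-D3(BJ)/def2-SVP in the gas phase that comes to 55.4 kcal/mol. The third brings a barrier in electronic energy above the minimum at the reactant end of the path at ωB97M-V/def2-TZVP//B3LYP-D3(BJ)/def2-SVP in the gas phase that comes to 56.5 kcal/mol.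

Now the two ends of the step. The geometry's own level returns a -3.2 kcal/mol reaction energy in electronic energy between the minima at the two ends of the path at B3LYP-D3(BJ)/def2-SVP in the gas phase. The first single point has a -4.0 kcal/mol reaction energy in electronic energy between the minima at the two ends of the path at B3LYP/def2-SVP//B3LYP-D3(BJ)/def2-SVP in the gas phase. The second has a -2.6 kcal/mol reaction energy in electronic energy between the minima at the two ends of the path at M06-2X/def2-TZVP//B3LYP-D3(BJ)/def2-SVP in the gas phase, and the third has a -2.5 kcal/mol reaction energy in electronic energy between the minima at the two ends of the path at ωB97M-V/def2-TZVP//B3LYP-D3(BJ)/def2-SVP in the gas phase.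

Let us return to the barrier and take the shifts in the same order. For the first single point, set against B3LYP-D3(BJ)/def2-SVP, B3LYP/def2-SVP//B3LYP-D3(BJ)/def2-SVP moves the barrier, counted from the minimum at the reactant end of the path, by 0.8 kcal/mol, which counts as about the same, both in electronic energy in the gas phase. Then comes the second, and set against B3LYP-D3(BJ)/def2-SVP, M06-2X/def2-TZVP//B3LYP-D3(BJ)/def2-SVP raises the barrier, counted from the minimum at the reactant end of the path, by 3.1 kcal/mol, both in electronic energy in the gas phase. Finally, for the third, set against B3LYP-D3(BJ)/def2-SVP, ωB97M-V/def2-TZVP//B3LYP-D3(BJ)/def2-SVP raises the barrier, counted from the minimum at the reactant end of the path, by 4.2 kcal/mol, both in electronic energy in the gas phase.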